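The drawing `c1csc([C:6]#[N+:8][O-:4])c1.C[C:9](C=O)=[CH2:7]>>C[C@@:9]1(C=O)[C:6](c2cccs2)=[N:8][O:4][CH2:7]1` places a thienyl group on C6, and C6 is bonded to N8, which carries the formal positive charge, while O4 next to it carries the negative one. In the other partner, C9 bears a methyl group and a formyl group, and C7 is a plain methylene end. As drawn, from left to right, this step is a 1,3-dipolar cycloaddition of a nitrile oxide to an alkene.

The right-hand side holds two new bonds, C6-C9 and O4-C7, and C9-C7 drops to a single bond. The bond C6-N8 is drawn triple on the left and double on the right. The product is a ring of five atoms.

How high is the barrier of this step? From which starting point is that height counted? And how much does the number move when the same structures are taken to other levels of theory?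

An energy needs a convention: the level is ωB97M-V/def2-TZVP//B3LYP-D3(BJ)/def2-SVP in the gas phase, the energies are given in electronic energy and a barrier is counted from the separated molecules, unless something else is named. On that footing the calculation finds a barrier of 10.9 kcal/mol at ωB97M-V/def2-TZVP//B3LYP-D3(BJ)/def2-SVP in the gas phase, in electronic energy, above the separated molecules. The two partners also form a complex at the reactant end of the path, and this minimum is a starting point of its own. The same saddle point then carries a barrier of 17.3 kcal/mol at ωB97M-V/def2-TZVP//B3LYP-D3(BJ)/def2-SVP in the gas phase, in electronic energy, above the complex of the two partners.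

The gap between the two zeros can also be put in one figure on the level of the geometries. Counted from the complex of the two partners the barrier in electronic energy at B3LYP-D3(BJ)/def2-SVP in the gas phase is 8.5 kcal/mol higher than counted from the separated molecules. The depth of the complex is no sharp number here: in a double-zeta basis close partners borrow each other's basis functions, and that lowers both the complex and the transition state by a few kcal/mol against the separated molecules.

That leaves the second variable, the level of theory, with the structures held fixed. Side by side, one set of structures, the saddle point and the minima on both sides as optimised at B3LYP-D3(BJ)/def2-SVP, gives a barrier in electronic energy above the separated molecules in the gas phase of 6.8 kcal/mol at B3LYP-D3(BJ)/def2-SVP, 14.2 kcal/mol at M06-2X/def2-TZVP, 7.0 kcal/mol at PBE0-D3(BJ)/def2-SVP, 9.2 kcal/mol at PBE0-D3(BJ)/def2-TZVP and 10.9 kcal/mol at ωB97M-V/def2-TZVP. Each of these values can be set against the level on which the structures were optimised. In one pairing, from B3LYP-D3(BJ)/def2-SVP to M06-2X/def2-TZVP//B3LYP-D3(BJ)/def2-SVP the barrier, counted from the separated molecules, rises by 7.4 kcal/mol; both barriers are in electronic energy in the gas phase. In another, from B3LYP-D3(BJ)/def2-SVP to PBE0-D3(BJ)/def2-SVP//B3LYP-D3(BJ)/def2-SVP the barrier, counted from the separated molecules, moves by 0.2 kcal/mol: the two values count as about the same; both barriers are in electronic energy in the gas phase. In a third, from B3LYP-D3(BJ)/def2-SVP to PBE0-D3(BJ)/def2-TZVP//B3LYP-D3(BJ)/def2-SVP the barrier, counted from the separated molecules, rises by 2.4 kcal/mol; both barriers are in electronic energy in the gas phase.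

There remains the question of where the step leads, once the ring has closed. The path shows a reaction energy of -28.8 kcal/mol at B3LYP-D3(BJ)/def2-SVP in the gas phase, in electronic energy, between the minima at the two ends of the path. It also shows a reaction energy of -38.6 kcal/mol at ωB97M-V/def2-TZVP//B3LYP-D3(BJ)/def2-SVP in the gas phase, in electronic energy, between the minima at the two ends of the path.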